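Study note to self, reaction as drawn: `Clc1ccccc1-[c:2]1[n:1][n:9][n:7](-c2ccccc2)[n:8]1>>Clc1ccccc1[C:2]#[N+:8][N-:7]c1ccccc1.[N:1]#[N:9]`.

The forecaster pictured a delocalised five-membered ring splitting into two fragments in one go. Reading the drawing first: the ring holds C2 and four nitrogens, in the order N1, N9, N7, N8. The chlorophenyl group sits on C2 and the phenyl group on N7. C2-N1 and N7-N9 break, and N1 and N9 leave as dinitrogen. C2, N8 and N7 remain as the chain of the other product, drawn with a C2-N8 triple bond, a formal plus on N8 and a formal minus on N7.

As drawn, from left to right, this step is a loss of dinitrogen from a 2,5-disubstituted tetrazole to a nitrile imine.

Now the reasoning from the structures alone. The forecaster reasoned that the barrier must pay for the ring losing its delocalisation. It reasoned that two sigma bonds stretching at once should add to the bill. The energy-rich dipole was expected to cost something too, and dinitrogen should repay that only in part. The two aryl groups were expected to help by conjugation. The forecaster mistakenly judged C2-N1 to be the weaker ring bond toward the departing nitrogen pair, though the nitrogen-nitrogen bond N7-N9 is the weaker of the two. It expected C2-N1 to be the longer of the two breaking bonds at the saddle point and N7-N9 to be slightly shorter. The forecaster reasoned that the ring delocalisation should be largely gone at the saddle point. It reasoned that dinitrogen should still be unfinished there. The forecaster concluded that the transition state should be central.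

What needs settling, then: how high is the climb, how long are the two breaking bonds at the saddle point, and where does that point sit on the path?

On to the calculation, where energies are given in electronic energy at ωB97M-V/def2-TZVP//B3LYP-D3(BJ)/def2-SVP in the gas phase, unless something else is named, and a barrier is counted from the reactant at its lowest located minimum. The whole step carries a reaction energy of 19.6 kcal/mol in electronic energy between the separate, relaxed molecules of the two sides at ωB97M-V/def2-TZVP//B3LYP-D3(BJ)/def2-SVP in the gas phase. Now the climb itself. With the saddle point and the minima on both sides kept as optimised at B3LYP-D3(BJ)/def2-SVP, the barrier in electronic energy above the reactant at its lowest located minimum in the gas phase comes to 36.3 kcal/mol at B3LYP-D3(BJ)/def2-SVP, 36.5 kcal/mol at B3LYP/6-31G(d), 43.8 kcal/mol at M06-2X/def2-TZVP, 45.2 kcal/mol at ωB97X-D/def2-TZVP and 45.6 kcal/mol at ωB97M-V/def2-TZVP. The blind forecast of 38.0 kcal/mol for the barrier in electronic energy above the reactant at its lowest located minimum at ωB97M-V/def2-TZVP//B3LYP-D3(BJ)/def2-SVP in the gas phase came out 7.6 kcal/mol too low.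

Next, the ring bonds one at a time. The calculation starts from C2-N1 measuring 1.37 Å at the reactant end of the path and arrives at C2-N1 measuring 1.77 Å at the transition state. The forecast of 2.05 Å for C2-N1 came out 0.28 Å too long. The other breaking bond starts from N7-N9 measuring 1.33 Å at the reactant end of the path and arrives at N7-N9 measuring 2.21 Å at the transition state. The forecast of 1.92 Å for N7-N9 came out 0.29 Å too short.

The saddle point itself has a single imaginary frequency of 415i cm-1. Of the stretching of the two breaking bonds in the imaginary mode, C2-N1 makes up 88%.

How far have the bonds come in electronic terms? For this part, charges are IAO charges and bond orders are Wiberg bond orders in the IAO basis, at B3LYP-D3(BJ)/def2-SVP. The saddle point shows a C2-N1 bond order of 0.54 at the transition state and an N7-N9 bond order of 0.29. On the other side of the ledger stand a C2-N8 bond order of 1.82 and an N9-N1 bond order of 2.52. The phenyl-bearing nitrogen is worth a look as well: the path opens with N7 with a charge of 0.16 e at the reactant end of the path and reaches N7 with a charge of -0.16 e at the transition state.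

As for the sequence, along the path C2-N1 lags behind N7-N9, and along the path the bonds change in one stage. C2-N1 has covered 58% of the way to its product bond order at the transition state, and N7-N9 has covered 77% of the way to its product bond order. On average the two breaking bonds stand at 68% of their change in bond order. Final question, where the saddle point sits on the path: the blind forecast that the transition state would be central does not hold: the transition state is late.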